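`[CH3:6][OH:1].CC(C)OC[C:3](C)=[O:8]>>[CH2:6]=[O:1].CC(C)OC[C@H:3](C)[OH:8]`

`[CH3:6][OH:1].COCC[C:3](C)=[O:8]>>[CH2:6]=[O:1].COCC[C@H:3](C)[OH:8]`

Taken from left to right as drawn, each of the two reactions is an uncatalysed transfer of two hydrogens from an alcohol to a carbonyl group.

Both reactions have methanol on the left-hand side and formaldehyde on the right-hand side. Beside the methanol, the isopropoxy member has the ketone `C[C:3](=[O:8])COC(C)C` and the methoxymethyl member the ketone `COCC[C:3](C)=[O:8]`. Beside the formaldehyde stands a secondary alcohol: `CC(C)OC[C@H:3](C)[OH:8]` in the isopropoxy member and `COCC[C@H:3](C)[OH:8]` in the methoxymethyl member. The atom labels and the bond changes are the same in the two reactions. In methanol, H6 sits on carbon C6 and H1 on oxygen O1; in each ketone, C3 is the carbonyl carbon and O8 its oxygen. The right-hand side has two bonds that the left-hand side lacks, H6-C3 and H1-O8. Two bonds are gone, H6-C6 and O1-H1. C6-O1 rises to a double bond, and C3-O8 drops to a single bond. The one changed group is the isopropoxy group in one member and the methoxymethyl group in the other. On both sides of each reaction it stands on the methylene carbon bonded to C3: one carbon away from C3, and on none of the atoms whose bonds change.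

The reaction energies compared are electronic ones, for the gas phase; either member's reaction energy is a difference between the separate, relaxed molecules of the two sides: right-hand side less left-hand side; a difference of 1.0 kcal/mol or less is too close to call; above that, the lower reaction energy is the more negative or less positive one; the same structures, those optimised at B3LYP-D3(BJ)/def2-SVP, are used at both levels.

At B3LYP-D3(BJ)/def2-SVP the reaction energy of the isopropoxy member is 4.9 kcal/mol and that of the methoxymethyl member 5.4 kcal/mol; the two differ by 0.5 kcal/mol: too close to call.

Taken at B3LYP-D3(BJ)/def2-TZVP, the reaction energy is 6.3 kcal/mol in the isopropoxy member's case and 7.6 kcal/mol in the methoxymethyl member's: a difference of 1.3 kcal/mol, and the isopropoxy member lies lower.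

Run the methoxymethyl member's reaction forwards and the isopropoxy member's backwards, on paper: the energy of that exchange is the methoxymethyl member's reaction energy less the isopropoxy member's.

As the level changes, the isopropoxy member's reaction energy shifts by +1.4 kcal/mol, the methoxymethyl member's by +2.2 kcal/mol; the difference reads +0.5 kcal/mol at B3LYP-D3(BJ)/def2-SVP and +1.3 kcal/mol at B3LYP-D3(BJ)/def2-TZVP and so changes by 0.8 kcal/mol.

For this class the count runs over 249 pairs, which draw on 225 reactions: the median sizes are 1.0 kcal/mol for the shift of a reaction energy and 0.4 kcal/mol for the change of a difference; in eight pairs out of ten the change stays at 0.8 kcal/mol or less; for the 157 pairs that can be ranked at B3LYP-D3(BJ)/def2-SVP, the ranking at B3LYP-D3(BJ)/def2-TZVP is the same in 146, reversed in none and too close to call in 11; this pair is one of the pairs counted for the class.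

Given a further pair from this class, take the difference as it stands at B3LYP-D3(BJ)/def2-SVP and use that value at B3LYP-D3(BJ)/def2-TZVP: eight pairs out of ten stay within 0.8 kcal/mol; in 146 of the 157 ranked pairs the lower member stays the same; single reaction energies are shifted at least twice as much, 1.0 kcal/mol against 0.4 kcal/mol in the median; the counts compare one setting with the other and give no verdict on either level.

This pair: a change of 0.8 kcal/mol in the difference, within the 0.8 kcal/mol that covers eight pairs in ten; the call is too close at B3LYP-D3(BJ)/def2-SVP; at B3LYP-D3(BJ)/def2-TZVP the lower reaction energy belongs to the isopropoxy member.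

How often such an estimate holds was counted on some computed cases of the class; for further cases it may hold less often.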